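The reactant, `C[C@H]([c:5]1[n:3][s:8][c:9](=O)[o:4]1)C1OCCO1`, has a five-membered ring. Within that ring, C5 carries a carbon that bears a methyl group, a hydrogen and a dioxolane ring, and C5 is bonded to N3 and to O4. C9 carries the carbonyl oxygen outside the ring and is joined to O4 and to S8, while S8 closes the ring through N3. Written with labels, the step is `C[C@@H](C1OCCO1)[c:5]1[n:3][s:8][c:9](=O)[o:4]1>>C[C@@H](C1OCCO1)[C:5]#[N+:3][S-:8].O=[C:9]=[O:4]`. The step drawn here, read from left to right, is a loss of carbon dioxide from a 1,3,4-oxathiazol-2-one to a nitrile sulfide. As drawn, C5-O4 and S8-C9 break. On the right, C5-N3 is drawn as a triple bond, N3 bears a positive formal charge and the terminal S8 a negative one, while C9 and O4 now belong to carbon dioxide.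

The forecaster reasoned that the saturated groups on C5 could not conjugate with the developing triple bond and should leave the barrier much as in a bare ring. It reasoned that forming carbon dioxide and the triple bond would drive the step, while the high-energy nitrile sulfide would oppose it. The forecaster inferred a value for the barrier from that balance. The forecaster expected C5-O4 to lengthen first. Its cleavage should let C5 straighten toward N3 and should push electron density onto the sulfur. S8-C9 would then give way. The forecaster judged that the transition state would be late because the nitrile sulfide would lie high in energy. The whole path should run as one continuous stage through a single saddle point with no intermediate.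

Throughout, energies are given in electronic energy at B3LYP-D3(BJ)/def2-SVP in the gas phase and a barrier is counted from the minimum at the reactant end of the path, unless something else is named. Likewise, the bond orders are of Wiberg's kind, in the IAO basis. For C5-O4 and S8-C9, at 26% of the stretch of the path in which the bonds change, the electronic energy at B3LYP-D3(BJ)/def2-SVP in the gas phase is 24.0 kcal/mol above the minimum at the reactant end of the path, with C5-O4 at 1.76 Å (bond order 0.62), S8-C9 at 2.02 Å (0.76).

Where does the transition state lie? The transition state comes at 48% of the stretch of the path in which the bonds change. The blind forecast that the transition state would be late holds: judged by how far the bond changes have come at the transition state, 62% on average (under 40% early, over 60% late), the transition state is late; the per cent of the stretch says where it lies on the way, which is another measure.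

And do the two bonds change together or one after the other? The blind forecast that C5-O4 would change before S8-C9 along the path holds: along the path S8-C9 lags behind C5-O4. In terms of progress, C5-O4 has made half of its change by 32% of the stretch of the path in which the bonds change, and S8-C9 has made half of its change by 48% of that stretch. As for the form of the path as a whole, the blind forecast that the path would run in one stage holds: the path has a single stage.

Returning to C5-O4 and S8-C9, at 74% of the stretch of the path in which the bonds change, the electronic energy at B3LYP-D3(BJ)/def2-SVP in the gas phase is 25.6 kcal/mol above the minimum at the reactant end of the path, with C5-O4 at 2.30 Å (bond order 0.07), S8-C9 at 2.45 Å (0.26). The point at 74% of that stretch is not the path's end: its energy stands 17.6 kcal/mol above the minimum at the product end of the path. The calculation gives an 8.0 kcal/mol reaction energy in electronic energy between the minima at the two ends of the path at B3LYP-D3(BJ)/def2-SVP in the gas phase.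

How high is the barrier of this step? The computed climb comes out as a 38.4 kcal/mol barrier in electronic energy above the minimum at the reactant end of the path at ωB97M-V/def2-TZVP//B3LYP-D3(BJ)/def2-SVP in the gas phase. Beside it stands a 31.8 kcal/mol barrier in electronic energy above the minimum at the reactant end of the path at B3LYP-D3(BJ)/def2-SVP in the gas phase. The blind forecast of 33.0 kcal/mol for the barrier in electronic energy above the minimum at the reactant end of the path at B3LYP-D3(BJ)/def2-SVP in the gas phase proved 1.2 kcal/mol too high, which counts as a hit.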